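`CC[N-:8]/[N+:7](C)=[N:1]/C.CS[C:6]#[CH:2]`

The ring where the bonds change takes in N1, N7 and N8 of one molecule and C6 and C2 of the other: `CC[N-:8]/[N+:7](C)=[N:1]/C.CS[C:6]#[CH:2]>>CC[N:8]1[N:7](C)[N:1](C)[C:6](SC)=[CH:2]1`. As drawn, from left to right, this step is a 1,3-dipolar cycloaddition of an azimine to an alkyne. Two molecules stand on the left. The azimine `CC[N-:8]/[N+:7](C)=[N:1]/C` is an open chain of three nitrogens: N8 at one end carries an ethyl group and the formal negative charge, N7 in the middle carries a methyl group and the formal positive charge, and N1 at the other end carries a methyl group and is double-bonded to N7. The alkyne `[CH:2]#[C:6]SC` has its triple bond between C6 and C2; C6 carries a methylthio group and C2 carries a single hydrogen. One molecule stands on the right, `CC[N:8]1[CH:2]=[C:6](SC)[N:1](C)[N:7]1C`, a five-membered ring with no formal charges. Two bonds are new on the product side. N1-C6 forms, joining the methyl-bearing end nitrogen to the carbon with the methylthio group. N8-C2 forms, joining the ethyl-bearing end nitrogen to the carbon with the hydrogen. No drawn bond is gone outright. N1-N7 drops to a single bond, and C6-C2 drops to a double bond. Each reaction energy is the difference between the separate, relaxed molecules of the two sides: what the product side has, less what the reactant side has; the level is B3LYP-D3(BJ)/def2-SVP in the gas phase, for geometries and harmonic frequencies too; in this class two molecules become one. This step has an electronic reaction energy of -57.3 kcal/mol; with zero-point energy it stands at -53.3 kcal/mol: a correction of +4.0 kcal/mol. Zero-point energy is what vibrations hold even at absolute zero; two molecules end as one, so free motion has turned into further vibrations, and the product side holds more zero-point energy. Whatever the class, over 22,029 computed steps in which two molecules become one, the largest with 28 non-hydrogen atoms, the corrections have their median at +4.5 kcal/mol; +3.4 kcal/mol to +5.6 kcal/mol holds four in five; for a similar step of a class not counted here: add 4.5 kcal/mol to its electronic reaction energy; margin 1.1 kcal/mol. That margin comes from the classes counted, most of them cycloadditions, and holds less often outside them. +4.1 kcal/mol is the median correction of 413 counted steps of this one class; four in five of them lie from +3.6 kcal/mol to +4.5 kcal/mol; this step's own correction lies inside that range. The class's rule gives a further step's reaction energy with zero-point energy as its electronic reaction energy plus 4.1 kcal/mol, give or take 0.5 kcal/mol, that range's farthest reach from its median; neither margin says how accurate a reaction energy is at this level: each measures the spread of the correction. For this step the coarser estimate is -52.8 kcal/mol, the computed value -53.3 kcal/mol: 0.5 kcal/mol away, inside the coarser rule's margin of 1.1 kcal/mol. By the class's median, -57.3 kcal/mol plus 4.1 kcal/mol, the estimate for this step is -53.2 kcal/mol: a gap of 0.1 kcal/mol to the computed -53.3 kcal/mol, inside the class's margin of 0.5 kcal/mol; the nearer estimate is the class's.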